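`Clc1cccc([C:7]#[N+:3][O-:2])c1.C/[CH:4]=[CH:8]/C=O`

Five atoms make up the ring in which the bonds change: C7, N3 and O2 from one molecule, C4 and C8 from the other. Check that against the drawing: `Clc1cccc([C:7]#[N+:3][O-:2])c1.C/[CH:4]=[CH:8]/C=O>>C[C@@H:4]1[C:7](c2cccc(Cl)c2)=[N:3][O:2][C@H:8]1C=O`. As drawn, from left to right, this step is a 1,3-dipolar cycloaddition of a nitrile oxide to an alkene. On the left, `Clc1cccc([C:7]#[N+:3][O-:2])c1` has C7 bonded to the chlorinated benzene ring and to N3, and N3 bonded to O2; N3 bears a formal plus charge and O2 a formal minus charge. Its partner `C/[CH:4]=[CH:8]/C=O` has a methyl group on C4, an aldehyde group on C8, and a double bond C4-C8 between them. On the right, `C[C@@H:4]1[C:7](c2cccc(Cl)c2)=[N:3][O:2][C@H:8]1C=O` holds these five atoms in one ring, in the order C7, N3, O2, C8, C4. C7 keeps its benzene ring, C4 its methyl group and C8 its aldehyde group. Two bonds form, C7-C4 and O2-C8. C4-C8 drops to a single bond. C7-N3 is drawn triple on the left and double on the right.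

The drawing names the atoms; it leaves open how high the barrier stands and in what sequence the two new bonds arrive. Two conventions apply from here on. Unless something else is named, an energy here is an electronic energy at B3LYP-D3(BJ)/def2-SVP in the gas phase and a barrier is counted from the complex of the two partners. Bond orders are Wiberg bond orders in the IAO basis.

Take C7 and C4, then O2 and C8: how far apart do they stand near the reactant end of the path? The point at 2% of the stretch of the path in which the bonds change has an electronic energy at B3LYP-D3(BJ)/def2-SVP in the gas phase of 10.5 kcal/mol above the complex of the two partners, with 2.53 Å for C7-C4 (bond order 0.07), 2.64 Å for O2-C8 (0.04).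

Now the saddle point: where on the way does the transition state lie? 32% of the stretch of the path in which the bonds change lies before the transition state. How high does it stand? The climb comes out as a 16.2 kcal/mol barrier in electronic energy above the complex of the two partners at B3LYP-D3(BJ)/def2-SVP in the gas phase. Beside it stands an 18.8 kcal/mol barrier in electronic energy above the complex of the two partners at ωB97M-V/def2-TZVP//B3LYP-D3(BJ)/def2-SVP in the gas phase. How much of the bond-making has happened there? The two forming bonds have made 27% of their change in bond order at the transition state, on average: by that measure (under 40% early, over 60% late) it is early; where it lies on the way, in per cent of the stretch, is another measure.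

Do C7-C4 and O2-C8 change together, or one after the other? Along the path O2-C8 lags behind C7-C4. Is that statement backed by figures? C7-C4 has made half of its change by 42% of the stretch of the path in which the bonds change, and O2-C8 has made half of its change by 60% of that stretch. The path has a single stage.

What lengths and bond orders do C7-C4 and O2-C8 show towards the close of the stretch? The point at 97% of the stretch of the path in which the bonds change has an electronic energy at B3LYP-D3(BJ)/def2-SVP in the gas phase of 21.8 kcal/mol below the complex of the two partners, with 1.55 Å for C7-C4 (bond order 0.96), 1.62 Å for O2-C8 (0.82). At 97% of that stretch the path is not yet at its end: the energy there lies 7.8 kcal/mol above the minimum at the product end of the path. The calculation gives a reaction energy of -29.6 kcal/mol in electronic energy between the minima at the two ends of the path at B3LYP-D3(BJ)/def2-SVP in the gas phase. With the geometries unchanged, a better level, ωB97M-V/def2-TZVP, gives this step a reaction energy of -40.2 kcal/mol.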